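`C1CCC([C@@H:3]2[CH:2]=[CH:6][S:4]2)C1>>C1CCC(/[CH:3]=[CH:2]/[CH:6]=[S:4])C1`

`Fc1ccc([C@H:3]2[CH:2]=[CH:6][S:4]2)cc1>>Fc1ccc(/[CH:3]=[CH:2]/[CH:6]=[S:4])cc1`

Read from left to right, both reactions drawn here are of one class: each is a four-electron ring opening of a 2H-thiete.

The cyclopentyl member and the 4-fluorophenyl member start from the same core: a four-membered ring of three carbon atoms and one sulfur atom, with one carbon-carbon double bond in the ring. In that ring, S4 is bonded to C3 and C6, the double bond joins C2 and C6, and C3 is a saturated stereocentre bearing one hydrogen and the group that varies. The bond that breaks in both reactions is S4-C3, and no new bond forms between two atoms that were previously unbonded. In the same step, S4-C6 rises to a double bond, C2-C3 rises to a double bond, and C6-C2 drops to a single bond. The one group that differs stands directly on C3, an atom that loses its bond to S4. In the cyclopentyl member it is a saturated five-membered carbon ring attached through one ring carbon; in the 4-fluorophenyl member it is a benzene ring attached through one ring carbon, with fluorine at the para position. Each product is an open chain with S4 at one end and the group on C3 at the other, drawn with a trans double bond.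

Both kinds of energy are computed on one set of geometries, optimised at B3LYP-D3(BJ)/def2-SVP, with the harmonic frequencies from there; both members' barriers are counted from the reactant at its lowest located minimum; the barriers are given at B3LYP-D3(BJ)/def2-SVP, in the gas phase, all of them; a gap is called only where it is larger than 1.0 kcal/mol; zero-point-corrected means that the zero-point energy of the harmonic vibrations is added to the electronic energy. For the cyclopentyl member the barrier in electronic energy is 21.9 kcal/mol, for the 4-fluorophenyl member it is 14.0 kcal/mol; between the two lies a gap of 7.9 kcal/mol, the 4-fluorophenyl member being the lower. In the zero-point-corrected energy the barrier is 20.6 kcal/mol for the cyclopentyl member and 13.2 kcal/mol for the 4-fluorophenyl member: the two lie 7.4 kcal/mol apart, and the 4-fluorophenyl member has the lower barrier. The change from electronic energy to the zero-point-corrected energy moves the cyclopentyl member's barrier by -1.3 kcal/mol and the 4-fluorophenyl member's by -0.8 kcal/mol; with its sign, as the 4-fluorophenyl member's barrier less the cyclopentyl member's, the gap reads -7.9 kcal/mol and then -7.4 kcal/mol: a move of 0.5 kcal/mol. Across 114 counted pairs of 91 reactions in this class, barriers move by 1.1 kcal/mol in the median, gaps by 0.1 kcal/mol, each taken without its sign; in eight of ten pairs the gap moves by 0.4 kcal/mol at most; the order that is called in electronic energy, in 72 pairs, stands in the zero-point-corrected energy in 71, is turned round in none and is too close to call in 1; this pair is among those counted. With a further pair of the class in view, carry the gap over from electronic energy to the zero-point-corrected energy unchanged and allow 0.4 kcal/mol, which covers eight cases of ten; the barriers themselves move at least twice as far: 1.1 kcal/mol in the median against 0.1 kcal/mol; how true the harmonic treatment is lies outside these numbers. This pair's own move of the gap, 0.5 kcal/mol, lies beyond the 0.4 kcal/mol that covers eight cases of ten; the pair's order holds: the 4-fluorophenyl member has the lower barrier in electronic energy and in the zero-point-corrected energy.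

How often such an estimate holds was counted on some computed cases of the class; for further cases it may hold less often.

On the same geometries the more reliable ωB97M-V/def2-TZVP gives electronic barriers of 27.4 kcal/mol for the cyclopentyl member and 21.6 kcal/mol for the 4-fluorophenyl member.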